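In `[N-:5]=[N+:8]=[O:2].CNC(=O)[CH:9]=[CH2:4]>>CNC(=O)[C@@H:9]1[O:2][N:8]=[N:5][CH2:4]1`, the alkene carbon C9 carries one hydrogen and the carbonyl carbon of a methylamide group, while its partner C4 is an unsubstituted methylene end. As drawn, from left to right, this step is a 1,3-dipolar cycloaddition of nitrous oxide to an alkene. In nitrous oxide, O2 and N5 are the two terminal atoms, joined through the central N8; N8 bears the formal positive charge and N5 the formal negative charge. Two bonds form: O2-C9 joins the oxygen to the carbon carrying the amide group, and N5-C4 joins the terminal nitrogen to the methylene end. C9-C4 drops to a single bond, and O2-N8 drops to a single bond. The product has a new five-membered ring, free of formal charges, in which C9 is a stereocentre bearing O2 and the amide group. Counted from the separated molecules: electronic energies, gas phase, geometries from B3LYP-D3(BJ)/def2-SVP throughout. The barrier of this step: 22.3 kcal/mol at B3LYP-D3(BJ)/def2-SVP; 25.6 kcal/mol at B3LYP-D3(BJ)/def2-TZVP; the move, +3.3 kcal/mol. Computed alike, 284 steps of its class show a median move of +3.4 kcal/mol; eight of ten are found in the span from +3.0 kcal/mol to +4.0 kcal/mol: this step lies inside that span. For a next step of this class computed alike, add the class's median to its barrier at B3LYP-D3(BJ)/def2-SVP and allow 0.6 kcal/mol either way for the barrier at B3LYP-D3(BJ)/def2-TZVP: in the class itself that held for eight of ten or more of the steps. This step itself: 22.3 kcal/mol at B3LYP-D3(BJ)/def2-SVP against 25.6 kcal/mol at B3LYP-D3(BJ)/def2-TZVP, 3.3 kcal/mol apart; with the median added 25.7 kcal/mol, 0.1 kcal/mol apart: within the allowance. This step is one of the 284 steps counted.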